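`[CH2:5]=[N+:8]=[N-:3].COC(=O)O[C:4]1=[CH:6]CCCC1`

The bonds to make are C5-C4 and N3-C6, and the reaction on the page is `[CH2:5]=[N+:8]=[N-:3].COC(=O)O[C:4]1=[CH:6]CCCC1>>COC(=O)O[C@:4]12CCCC[C@H:6]1[N:3]=[N:8][CH2:5]2`. I start by asking what each partner brings. In the diazo compound `[CH2:5]=[N+:8]=[N-:3]`, C5 is the methylene carbon, joined to N8, and N8 is joined to the terminal nitrogen N3. In the alkene `COC(=O)O[C:4]1=[CH:6]CCCC1`, C4 and C6 are the two doubly bonded carbons of a six-membered ring. C4 carries the oxygen of the carbonate group, and C6 carries one hydrogen. The methylene carbon C5 therefore ends up on the substituted ring carbon, and N3 ends up on the other one.

Nothing leaves either partner: every atom of both ends up in one molecule, `COC(=O)O[C@:4]12CCCC[C@H:6]1[N:3]=[N:8][CH2:5]2`. In the drawing, C4-C6 drops to a single bond and C5-N8 drops to a single bond. The plus charge on N8 and the minus charge on N3 are gone from the drawing of the product, and N8 and N3 are doubly bonded on both sides of the arrow. C4, C5, N8, N3 and C6 make up a new five-membered ring, which shares C4 and C6 with the old six-membered ring.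

The step drawn here, read from left to right, is a 1,3-dipolar cycloaddition of a diazo compound to an alkene.

A drawing gives me neither the height of the path nor the position of its top, and for those I turn to the calculation. What follows is electronic energy at B3LYP-D3(BJ)/def2-SVP in the gas phase, with each barrier counted from the complex of the two partners, wherever nothing else is named. The charges are IAO charges and the bond orders are of Wiberg's kind, in the IAO basis.

The atom pairs to watch are C5 with C4 and N3 with C6: once 27% of the stretch of the path in which the bonds change lies behind, the electronic energy at B3LYP-D3(BJ)/def2-SVP in the gas phase has come to 21.6 kcal/mol above the complex of the two partners; C5-C4 measures 2.30 Å (bond order 0.23), N3-C6 measures 2.40 Å (0.19).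

Where does the transition state lie? The transition state is reached at 37% of the stretch of the path in which the bonds change.

How high does the path go? For this step the calculation gives a barrier that comes to 23.1 kcal/mol in electronic energy above the complex of the two partners at B3LYP-D3(BJ)/def2-SVP in the gas phase. Right beside it stands a barrier that comes to 24.3 kcal/mol in electronic energy above the complex of the two partners at ωB97M-V/def2-TZVP//B3LYP-D3(BJ)/def2-SVP in the gas phase.

Is this transition state early or late? Early or late is judged here by the bond orders: on average the two forming bonds have come 34% of their way at the transition state (early under 40%, late over 60%), which makes it early; the place on the way, in per cent of the stretch, is a second measure. Along the path the bonds change in one stage.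

Now back to the same atom pairs, C5 with C4 and N3 with C6: once 51% of the stretch of the path in which the bonds change lies behind, the electronic energy at B3LYP-D3(BJ)/def2-SVP in the gas phase has come to 19.5 kcal/mol above the complex of the two partners; C5-C4 measures 2.00 Å (bond order 0.60), N3-C6 measures 2.18 Å (0.50).

Still to come: at 51% of that stretch the path is not yet at its end: the energy there lies 45.5 kcal/mol above the minimum at the product end of the path. The step as a whole has a reaction energy of -26.0 kcal/mol in electronic energy between the minima at the two ends of the path at B3LYP-D3(BJ)/def2-SVP in the gas phase. With the geometries unchanged, a better level, ωB97M-V/def2-TZVP, gives this step a reaction energy of -34.4 kcal/mol.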